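`N[CH:8]=[O:3].C[O:7][N+:4]#[C-:5]`

Two bonds have to be made and one has to be broken. O3-C5 forms, C8-O7 forms, and O7-N4 breaks. Beside these, C8-O3 drops to a single bond. The whole change is written as `N[CH:8]=[O:3].C[O:7][N+:4]#[C-:5]>>C[O:7][CH:8](N)[O:3][C:5]#[N:4]`.

What do the drawn structures say about the two partners? The one is `N[CH:8]=[O:3]`, in which C8 carries a hydrogen, an amino group and the doubly bonded oxygen O3. The other is `C[O:7][N+:4]#[C-:5]`, in which the terminal carbon C5 bears a formal negative charge, the nitrogen N4 a formal positive charge, and the methoxy oxygen O7 is attached to N4. In the product `C[O:7][CH:8](N)[O:3][C:5]#[N:4]` the methoxy group stands on C8, and O3 links C8 to a cyano group made of C5 and N4.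

Which atoms take part, and how are they arranged at the saddle point? O3, C5, N4, O7 and C8 are the reacting atoms, and at the transition state they form a ring of five atoms. The methoxy oxygen leaves one end of the chain and arrives at the carbon of the other partner, while the oxygen of that partner binds to the terminal carbon.

Three things are open. Where on the path does the transition state lie? How high is it? Do the bond changes come one after the other, and if so, which goes first?

Two conventions are needed to follow the path. On the energies, the level is B3LYP-D3(BJ)/def2-SVP in the gas phase and the energies are given in electronic energy, unless something else is named; a barrier is counted from the complex of the two partners. On the bonds, bond orders are Wiberg bond orders in the IAO basis.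

Where do the atoms stand at the reactant end of the path? The distances to look at are those from O3 to C5 and from C8 to O7, beside the bond that still holds the methoxy oxygen to nitrogen. In the calculation, at 1% of the stretch of the path in which the bonds change the electronic energy at B3LYP-D3(BJ)/def2-SVP in the gas phase is 16.6 kcal/mol above the complex of the two partners, with O3-C5 at 2.32 Å (bond order 0.09), C8-O7 at 2.55 Å (0.03), O7-N4 at 1.35 Å (1.01).

Where is the top of the path? According to the computed path, the transition state lies at 54% of the stretch of the path in which the bonds change.

How high is that top? The geometry's own level yields a barrier in electronic energy above the complex of the two partners at B3LYP-D3(BJ)/def2-SVP in the gas phase that comes to 34.3 kcal/mol. A single-point energy on the same structures yields a barrier in electronic energy above the complex of the two partners at ωB97M-V/def2-TZVP//B3LYP-D3(BJ)/def2-SVP in the gas phase that comes to 33.8 kcal/mol.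

In what sequence do the bonds change? The pair to ask about is the new bond at the terminal carbon and the old bond at nitrogen. As for these two, along the path O3-C5 changes before O7-N4. The two new bonds are the other pair, and here along the path C8-O7 lags behind O3-C5.

What is left to look at near the product end? The same three contacts are read once more, now with the methoxy oxygen next to C8 and the cyano group hanging on O3. The computed path shows that at 97% of the stretch of the path in which the bonds change the electronic energy at B3LYP-D3(BJ)/def2-SVP in the gas phase is 3.1 kcal/mol below the complex of the two partners, with O3-C5 at 1.32 Å (bond order 1.14), C8-O7 at 1.51 Å (0.90), O7-N4 at 2.11 Å (0.10).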